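Which bonds have to be made and broken in the step `C[C:1]#[N+:2][O-:5].CC(=O)O[CH:8]=[C:6](C)C>>CC(=O)O[C@@H:8]1[O:5][N:2]=[C:1](C)[C:6]1(C)C`, and what does each molecule on its two sides look like?

The step drawn here, read from left to right, is a 1,3-dipolar cycloaddition of a nitrile oxide to an alkene.

Two bonds form: C1-C6 joins the carbon of the nitrile oxide to one alkene carbon, and O5-C8 joins the oxygen of the nitrile oxide to the other alkene carbon. No bond is gone on the product side. C6-C8 drops to a single bond, and C1-N2 drops from a triple to a double bond. Two molecules stand on the left. In the nitrile oxide, C1 carries a methyl group and is triply bonded to N2; N2 bears a formal positive charge, and the O5 bonded to it bears a formal negative charge. The alkene is an enol acetate: C8 carries one hydrogen and the oxygen of the acetate group, and C6 carries two methyl groups. One molecule stands on the right, a five-membered ring of O5, N2, C1, C6 and C8, with no formal charge on N2 or O5. In this ring, C8 bears two oxygens, O5 and the acetate oxygen, and is drawn with a defined configuration.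

The geometries come from B3LYP-D3(BJ)/def2-SVP and stay the same at both levels; reaction energies are differences between the separate, relaxed molecules of the two sides; all energies are electronic energies in the gas phase. This step's reaction energy reads -44.1 kcal/mol at B3LYP-D3(BJ)/def2-SVP and -40.1 kcal/mol at B3LYP-D3(BJ)/def2-TZVP; the shift is +4.0 kcal/mol. For this class (1,539 counted steps), shifts run from +3.3 kcal/mol to +5.6 kcal/mol in eight cases of ten, with a median of +4.4 kcal/mol; this step is among those counted and lies inside that span. For a further step in this class, the estimate of the reaction energy at B3LYP-D3(BJ)/def2-TZVP is the value at B3LYP-D3(BJ)/def2-SVP plus 4.4 kcal/mol, give or take 1.2 kcal/mol (how far that span reaches from its median); the margin tells how well the one level can stand in for the other in this class, not how accurate either is. On this step: -44.1 kcal/mol plus 4.4 kcal/mol gives -39.7 kcal/mol, where B3LYP-D3(BJ)/def2-TZVP gives -40.1 kcal/mol; the two values lie 0.4 kcal/mol apart, inside the margin. B3LYP-D3(BJ)/def2-TZVP puts this step's reaction energy too high: on the same geometries ωB97M-V/def2-TZVP gives -52.6 kcal/mol.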